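Let us put the reactant on the board, `C[NH:5][CH3:9]`, and read what sits where. C9 is a methyl carbon. It carries hydrogens, among them H9a and H9b, and its one heavy neighbour is N5. N5 in turn bears a hydrogen of its own and a second methyl group. On the product side we have `[H]/[C-:9]=[NH+:5]/C` and `[H][H]`. Both hydrogens leave the same carbon: C9-H9b breaks, C9-H9a breaks, and H9b-H9a forms. In the product as drawn, C9 has a formal negative charge, N5 a formal positive one, and C9-N5 rises to a double bond. The reacting atoms C9, H9a and H9b make a ring of three atoms at the transition state.

What would one say from the drawing alone? The forecaster reasoned that two carbon-hydrogen bonds are traded for one bond between the hydrogens and a charge-separated double bond. It expected the neighbouring nitrogen to prop up the emerging carbon centre through its lone pair, and it still expected a very high barrier. The forecaster pictured H9b being pulled away from carbon while H9a stayed closer, so that C9-H9b would change before H9b-H9a. The forecaster argued that a reaction costing this much energy should have a late transition state. It also expected one continuous stage, with no hidden intermediate.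

Now we walk along the path. Two conventions come ahead of the numbers: energies are given in electronic energy at B3LYP-D3(BJ)/def2-SVP in the gas phase, unless something else is named, and a barrier is counted from the minimum at the reactant end of the path. Also, bond orders are Wiberg bond orders in the IAO basis.

We begin at the reactant end of the stretch and look at the three edges of the small triangle, one by one. There, at 2% of the stretch of the path in which the bonds change the electronic energy at B3LYP-D3(BJ)/def2-SVP in the gas phase is 47.5 kcal/mol above the minimum at the reactant end of the path, with H9b-H9a at 1.50 Å (bond order 0.02), C9-H9b at 1.09 Å (0.94), C9-H9a at 1.51 Å (0.83).

Next we move on toward the top of the profile and keep our eyes on the same three distances, and on the bond order between the two hydrogens. In the calculation, at 48% of that stretch the energy is 77.4 kcal/mol, with H9b-H9a at 0.92 Å (bond order 0.50), C9-H9b at 1.34 Å (0.47), C9-H9a at 1.95 Å (0.37). The guess that H9a would stay closer to carbon does not hold: it is H9b that stays closer, though these hydrogens are equivalent in the reactant as drawn.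

Where on this stretch is the saddle point itself? We find that the transition state lies at 40% of the stretch of the path in which the bonds change. On its position, then: the blind forecast that the transition state would be late does not hold: judged by how far the bond changes have come, the transition state is central.

How do the bond from carbon to H9b and the new bond between the hydrogens stand against each other at that point? Here C9-H9b and H9b-H9a are about equally far along at the transition state. For the sequence along the whole path, the blind forecast that C9-H9b would change before H9b-H9a along the path stays open: the calculation does not settle it.

What about the shape of the profile? The forecast that the path would run in one stage holds: the path runs in one stage.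

That leaves the height of the climb. The path's own top corresponds to a 78.1 kcal/mol barrier in electronic energy above the minimum at the reactant end of the path at B3LYP-D3(BJ)/def2-SVP in the gas phase. On the same geometries, the second functional yields an 83.5 kcal/mol barrier in electronic energy above the minimum at the reactant end of the path at ωB97M-V/def2-TZVP//B3LYP-D3(BJ)/def2-SVP in the gas phase. As to the height, the blind forecast of 85.0 kcal/mol for the barrier in electronic energy above the minimum at the reactant end of the path at B3LYP-D3(BJ)/def2-SVP in the gas phase came out 6.9 kcal/mol too high.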